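`CC/[N:4]=[N+:2](\C)[N-:9]C(C)=O.[CH:1]#[CH:3]`

Which bonds have to be made and which broken among N4, N2, N9, C1 and C3? You can read them off the reaction: `CC/[N:4]=[N+:2](\C)[N-:9]C(C)=O.[CH:1]#[CH:3]>>CC[N:4]1[N:2](C)[N:9](C(C)=O)[CH:3]=[CH:1]1`. The step drawn here, read from left to right, is a 1,3-dipolar cycloaddition of an azimine to an alkyne.

Start with the azimine, `CC/[N:4]=[N+:2](\C)[N-:9]C(C)=O`. It holds a chain of three nitrogens, N4, N2 and N9. N2 stands in the middle and carries a formal positive charge and a methyl group. N9, at one end, carries the formal negative charge and an acetyl group, whose carbonyl carbon is bonded directly to N9. N4, at the other end, carries an ethyl group and is drawn with a double bond to N2. The partner is ethyne, `[CH:1]#[CH:3]`. Its carbons, C1 and C3, are joined by a triple bond, and each carries one hydrogen and no other group.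

What do you get when these two molecules become one? Look at the product, `CC[N:4]1[CH:1]=[CH:3][N:9](C(C)=O)[N:2]1C`. It contains a five-membered ring. Go round it and you meet N4, N2, N9, C3 and C1, and then you are back at N4.

Now compare the two sides, bond by bond. Two bonds form: N4-C1 forms between the ethyl-bearing end of the chain and one alkyne carbon, and N9-C3 forms between the acetyl-bearing end and the other alkyne carbon. And what is broken? As drawn, no bond goes entirely. Instead, N4-N2 drops to a single bond, and C1-C3 drops to a double bond, which now lies inside the ring.

What becomes of the formal charges? The product is drawn with none. N2 now has three single bonds, to N4, to N9 and to its methyl group.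

Finally, what do you find at the reacting atoms? Each of the two alkyne carbons bears a hydrogen, on both sides of the reaction. The ethyl group stays on N4, the methyl group on N2 and the acetyl group on N9. In the ring, then, C1 is bonded to the ethyl-bearing nitrogen and C3 to the acetyl-bearing nitrogen.

Counted from the complex of the two partners, the energies are electronic, at B3LYP-D3(BJ)/def2-SVP in the gas phase; how far a bond has come is measured by the share made of its change in Wiberg bond order from end to end of the path. The barrier comes to 15.7 kcal/mol, the reaction energy to -50.5 kcal/mol. At the saddle point N4-C1 measures 2.16 Å (bond order 0.34) and N9-C3 measures 2.12 Å (bond order 0.32). 30%: so far, on the mean, the two forming bonds have come at the saddle point; over 158 steps of the class, computed alike, the median is 30%, and the middle eight tenths run from 28% to 32%: this step lies inside that span. These steps split at their median reaction energy, -51.5 kcal/mol: the more downhill half has its saddle points at a median of 29%, the other half at 30%: within a point of each other: in this class the two halves do not part; this step is of the less downhill half. Three classes, computed alike and ordered by their median reaction energies, each with that median and, behind it, the median of how far the bonds have come at its saddle points: this step's class, 158 steps: -51.5 kcal/mol, 30%; a [3,3]-sigmatropic rearrangement of an allylic imidate to an amide (the Overman type), 90 steps: -19.1 kcal/mol, 45%; a Nazarov cyclisation, 34 steps: -2.8 kcal/mol, 45%. Eight of ten or more of the steps of this step's class keep within 2 points of its median; allow for as much on a next step of the class.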